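The bonds that have to change in `C[C:8]1=[CH:2][C@H:7](c2ccccc2)[S:3](=O)(=O)[CH2:6]1>>C[C:8](/[CH:2]=[CH:7]/c1ccccc1)=[CH2:6].O=[S:3]=O` start with C7-S3 and C6-S3: both break in this step, and S3 leaves the carbon skeleton. The reactant is a five-membered ring made of C8, C2, C7, S3 and C6. Its ring double bond joins C8 and C2. S3 is the ring sulfur, and it carries two doubly bonded oxygen atoms besides its links to C7 and C6. C7 is a stereogenic carbon with one hydrogen and a phenyl group, and it stands between S3 and C2. C6 is a methylene carbon between S3 and C8. C8 bears a methyl group, and C2 bears one hydrogen. With S3 gone, the ring is open. C7-C2 rises to a double bond, drawn in the (E) form. C8-C6 rises to a double bond, and C6 is now a terminal methylene carbon. C2-C8 drops to a single bond between the two new double bonds of the diene. S3 departs with both its oxygen atoms as sulfur dioxide. As drawn, this reaction is a cheletropic loss of sulfur dioxide from a 3-sulfolene to a diene; a card (a summary in numbers, counted over reactions of one class) of that class is counted over 36 such reactions that we have computed ourselves; without exception they start from a 2-methyl-3-sulfolene with a group at position 3, or a 2-phenyl-3-sulfolene with a group at position 3 or 4; for each the path counted is the one that forms the new stereogenic double bond in the (E) form. Measured from the minimum at the reactant end of the path, every barrier here is an electronic energy at ωB97M-V/def2-TZVP//B3LYP-D3(BJ)/def2-SVP in the gas phase. The card's median barrier is 36.9 kcal/mol, and eight of ten of its barriers lie between 29.6 kcal/mol and 38.4 kcal/mol. Estimating each member by the median of all the others gives a mean absolute error of 2.7 kcal/mol, and 53% of the members come out within two kcal/mol. Left out in its turn, this reaction is given 36.9 kcal/mol. Computed, this reaction's barrier comes to 29.9 kcal/mol. This barrier lies inside the span in which eight of ten of the card's barriers lie. The estimate missed by 7.0 kcal/mol, too high; that is larger than the card's mean error of 2.7 kcal/mol. For the two breaking bonds the card keeps two counts: one of the shorter and one of the longer in each reaction; at the saddle point, the card has the shorter breaking bond (C6-S3 here) between 2.13 Å and 2.29 Å in eight of ten reactions and estimates 2.22 Å; calculated: 2.09 Å; the card has the longer breaking bond (C7-S3 here) between 2.41 Å and 2.49 Å in eight of ten reactions and estimates 2.44 Å; calculated: 2.49 Å.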